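Notes to self on this one. Two bonds to make in `F[C:7]([CH:1]=[CH2:8])=[CH2:2].O=[N+]([O-])/[CH:9]=[CH:4]/C(F)(F)F>>O=[N+]([O-])[C@H:9]1[CH2:2][C:7](F)=[CH:1][CH2:8][C@@H:4]1C(F)(F)F`: C8-C4 and C2-C9. Read off the drawing: C7 carries the fluorine, C9 the nitro group, C4 the trifluoromethyl group. C7-C2, C8-C1 and C4-C9 each drop to a single bond, and C1-C7 rises to a double bond. The product has a six-membered ring running C9, C2, C7, C1, C8, C4 and back to C9, with the nitro and trifluoromethyl groups on neighbouring carbons and the fluorine on the new double bond. As drawn, from left to right, this step is a Diels-Alder reaction. At the saddle point the reacting atoms form a ring of six atoms, and the shape is exo. That saddle point and the minima on both sides were optimised at B3LYP-D3(BJ)/def2-SVP; every other level here is a single point on those same geometries.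

Open questions for later: how high is the barrier at each level, how far apart do the levels put it, and what does the reaction energy come to? For these notes, unless the sentence names something else, read every energy as electronic energy at B3LYP-D3(BJ)/def2-SVP in the gas phase and every barrier as measured from the separated molecules.

Shifts first, each one starting from the geometry's own level. Start with the level that has another basis set and leaves off the dispersion term. Going from B3LYP-D3(BJ)/def2-SVP to B3LYP/6-31G(d)//B3LYP-D3(BJ)/def2-SVP, in electronic energy in the gas phase, raises the barrier, counted from the separated molecules, by 9.8 kcal/mol. Now the basis set of the geometry's level, with the dispersion term as the one difference. At B3LYP-D3(BJ)/def2-SVP, in electronic energy, the D3(BJ) dispersion term lowers the barrier, counted from the separated molecules, by 10.2 kcal/mol. Next a different functional on that same basis set. Going from B3LYP-D3(BJ)/def2-SVP to PBE0-D3(BJ)/def2-SVP//B3LYP-D3(BJ)/def2-SVP, in electronic energy in the gas phase, lowers the barrier, counted from the separated molecules, by 1.4 kcal/mol. A further functional, again on that basis set. Going from B3LYP-D3(BJ)/def2-SVP to ωB97X-D/def2-SVP//B3LYP-D3(BJ)/def2-SVP, in electronic energy in the gas phase, raises the barrier, counted from the separated molecules, by 4.1 kcal/mol.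

Now the barriers themselves, in that same sequence of levels. Keeping the structures of the saddle point and of the minima on both sides as B3LYP-D3(BJ)/def2-SVP gave them, the barrier in electronic energy above the separated molecules in the gas phase is 6.3 kcal/mol at B3LYP-D3(BJ)/def2-SVP, 16.1 kcal/mol at B3LYP/6-31G(d), 16.5 kcal/mol at B3LYP/def2-SVP, 4.9 kcal/mol at PBE0-D3(BJ)/def2-SVP and 10.4 kcal/mol at ωB97X-D/def2-SVP.

What about the other end of the step, the product against the separate reactants? The geometry's own level comes to a reaction energy of -54.3 kcal/mol at B3LYP-D3(BJ)/def2-SVP in the gas phase, in electronic energy, between the separate, relaxed molecules of the two sides. Then comes a reaction energy of -43.7 kcal/mol at B3LYP/6-31G(d)//B3LYP-D3(BJ)/def2-SVP in the gas phase, in electronic energy, between the separate, relaxed molecules of the two sides. The third level in the sequence has a reaction energy of -45.0 kcal/mol at B3LYP/def2-SVP//B3LYP-D3(BJ)/def2-SVP in the gas phase, in electronic energy, between the separate, relaxed molecules of the two sides. The fourth stands at a reaction energy of -64.5 kcal/mol at PBE0-D3(BJ)/def2-SVP//B3LYP-D3(BJ)/def2-SVP in the gas phase, in electronic energy, between the separate, relaxed molecules of the two sides. The last entry in my notes is a reaction energy of -62.1 kcal/mol at ωB97X-D/def2-SVP//B3LYP-D3(BJ)/def2-SVP in the gas phase, in electronic energy, between the separate, relaxed molecules of the two sides. Outside that comparison, ωB97M-V/def2-TZVP, which benchmarks usually find more accurate, gives this step a barrier of 13.9 kcal/mol and a reaction energy of -53.7 kcal/mol on the same geometries.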